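Diazo plus alkyne, notes for later. The drawing comes first: `[CH2:4]=[N+:8]=[N-:6].COc1cccc(C[C:7]#[CH:3])c1>>COc1cccc(C[C:7]2=[CH:3][CH2:4][N:8]=[N:6]2)c1`. On the left, `[CH2:4]=[N+:8]=[N-:6]` is a chain of three heavy atoms with a bare methylene end: C4 carries two hydrogens, N8 in the middle has the formal plus charge, and N6 at the terminus has the formal minus charge. The partner `[CH:3]#[C:7]Cc1cccc(OC)c1` has a terminal triple bond between C3 and C7. C3 carries one hydrogen. C7 carries a methylene group, and that methylene links to a benzene ring with a methoxy group meta to it. The benzene ring stands one methylene away from C7.

The step drawn here, read from left to right, is a 1,3-dipolar cycloaddition of a diazo compound to an alkyne.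

Reading the two sides against each other, two bonds form: C4-C3 and N6-C7. C4-N8 is double on the left and single on the right, so it drops to a single bond. C3-C7 is triple on the left and double on the right. The product `COc1cccc(C[C:7]2=[CH:3][CH2:4][N:8]=[N:6]2)c1` holds a five-membered ring. Going round it: C3, C4, N8, N6, C7. The methylene linker with its methoxy-bearing ring stays on C7, and the hydrogen stays on C3.

Conventions for these notes: unless the sentence names something else, read every energy as electronic energy at B3LYP-D3(BJ)/def2-SVP in the gas phase and every barrier as measured from the complex of the two partners. Likewise, the charges are IAO charges and the bond orders are of Wiberg's kind, in the IAO basis.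

Start on the climb with C4 and C3, and with N6 and C7, the two pairs of atoms that end up bonded. Once 26% of the stretch of the path in which the bonds change lies behind, the electronic energy at B3LYP-D3(BJ)/def2-SVP in the gas phase has come to 18.8 kcal/mol above the complex of the two partners; C4-C3 measures 2.28 Å (bond order 0.27), N6-C7 measures 2.41 Å (0.19).

Where does the transition state lie? The transition state is reached at 30% of the stretch of the path in which the bonds change.

How far have the bond changes come by then? Judged by how far the bond changes have come at the transition state, 26% on average (under 40% early, over 60% late), the transition state is early; the per cent of the stretch says where it lies on the way, which is another measure.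

And how high is the barrier? That comes out as a 19.0 kcal/mol barrier in electronic energy above the complex of the two partners at B3LYP-D3(BJ)/def2-SVP in the gas phase. Alongside it stands a 21.0 kcal/mol barrier in electronic energy above the complex of the two partners at ωB97M-V/def2-TZVP//B3LYP-D3(BJ)/def2-SVP in the gas phase.

On the shape of the profile, the path has a single stage.

Now go back to the same two pairs, C4 with C3 and N6 with C7, on the other side of the saddle point. Once 98% of the stretch of the path in which the bonds change lies behind, the electronic energy at B3LYP-D3(BJ)/def2-SVP in the gas phase has come to 37.6 kcal/mol below the complex of the two partners; C4-C3 measures 1.51 Å (bond order 1.02), N6-C7 measures 1.58 Å (0.97).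

From the point at 98% of that stretch the energy has 13.2 kcal/mol yet to fall to the minimum at the product end of the path. For the step as drawn, the calculation gives a -50.8 kcal/mol reaction energy in electronic energy between the minima at the two ends of the path at B3LYP-D3(BJ)/def2-SVP in the gas phase.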